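Student: How high is the barrier when propene hands over the hydrogen on its substituted alkene carbon to a vinyl carbodiimide, and what does the transition state look like?

Tutor: Let me begin where a forecaster began who saw only the drawn structures. The forecaster thought at once of an ene-type transfer of a group. The forecaster pictured the central carbon of the cumulene as the site that would accept the new carbon-carbon bond. It reasoned that the hydrogen to be moved is vinylic and should therefore be bound more strongly than an allylic one. The forecaster concluded that the barrier should be high for a reaction of this type. It thought that the electrophilic central carbon and the methyl group next to the attacking carbon would ease the climb somewhat. The forecaster judged that the bonds given up and the bonds won should roughly balance, so it expected a transition state that is neither early nor late. The forecaster pictured the hydrogen about midway between its two carbons, with the new bond to hydrogen stretched. It expected the new carbon-carbon bond to be still long, since it assumed that carbon-carbon bonding would trail the hydrogen transfer in steps of this kind.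

Now the molecules themselves. To fix the names, partner A is `C=[CH:1]C`, which bears C1 and H1, and partner B is `[CH2:3]=[CH:4][N:2]=[C:6]=N`, which bears N2, C3, C4 and C6. Reading the drawn structures, C6-C1 forms and C3-H1 forms, while C1-H1 breaks. C3-C4 and N2-C6 drop to single bonds and C4-N2 rises to a double bond. The atoms C1, H1, C3, C4, N2 and C6 are the ones that react, and at the transition state they close a ring of six atoms. The double bond from C1 to the terminal carbon of partner A is drawn unchanged in the product `[H]/N=C(/N=C\C)C(=C)C`.

What does the geometry of the saddle point look like? Start with the hydrogen on its way. The optimised structure has C1-H1 at 1.23 Å at the transition state, against C1-H1 at 1.10 Å at the reactant end of the path. On the receiving side the calculation finds C3-H1 at 1.65 Å at the transition state. The forecast of 1.45 Å for C3-H1 was 0.20 Å too short. The carbon-carbon contact comes next, and here the saddle point shows C6-C1 at 1.80 Å. For this distance, the forecast of 2.15 Å for C6-C1 was 0.35 Å too long.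

Lengths are one way to look at a bond, bond orders another. A word on terms: by bond order is meant the Wiberg bond order in the IAO basis, by charge the IAO charge. In these terms C6-C1 has made 58% of its change in bond order at the transition state, and C3-H1 has made 27% of its change in bond order. For the bond that is given up, C1-H1 has made 35% of its change in bond order. The forecaster's guess that carbon-carbon bonding would trail the hydrogen transfer did not hold: by these bond orders it leads. The calculation also states that on average the three forming and breaking bonds stand at 40% of their change in bond order. On where the saddle point lies along the way, the blind forecast that the transition state would be central holds: the transition state is central.

That leaves your question about the height. One convention is needed: energies are given in electronic energy at B3LYP-D3(BJ)/def2-SVP in the gas phase, unless something else is named, and a barrier is counted from the complex of the two partners. Counted in that way, the climb comes out as a 43.3 kcal/mol barrier in electronic energy above the complex of the two partners at B3LYP-D3(BJ)/def2-SVP in the gas phase. As to this height, the blind forecast of 42.0 kcal/mol for the barrier in electronic energy above the complex of the two partners at B3LYP-D3(BJ)/def2-SVP in the gas phase was 1.3 kcal/mol too low, which counts as a hit.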